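Begin at the reactant end of the path, before any bond has started to change. The reaction as drawn is `C[C:3](F)=[C:8]=O.FC(F)[CH:1]=[O:4]>>C[C@:3]1(F)[C:8](=O)[O:4][C@H:1]1C(F)F`. As drawn, from left to right, this step is a [2+2] cycloaddition of a ketene with a carbonyl compound to a beta-lactone.

What do you have in front of you at that end? Two separate molecules. The ketene is `C[C:3](F)=[C:8]=O`, and the carbonyl compound is `FC(F)[CH:1]=[O:4]`. Take the ketene atom by atom. C8 is the middle carbon of the chain of double bonds: it has one double bond to C3 and another to its own oxygen atom. And C3, the outer carbon, what does it bear? A methyl group and a fluorine atom, one of each, and no hydrogen.

Now turn to the partner, which is an aldehyde. C1 is its carbonyl carbon, joined to O4 by a double bond. C1 bears one hydrogen and a difluoromethyl group. Look at the carbon of that group: it holds two fluorine atoms and one hydrogen, and it is bonded directly to C1. So count the fluorine atoms at the reacting carbons as drawn: one stands on C3 itself, and two stand on the carbon next to C1.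

Which bonds change? Two bonds form. C3-C1 forms, and it joins the outer carbon of the ketene to the aldehyde carbon. C8-O4 forms, and it joins the middle carbon of the ketene to the aldehyde oxygen. Two drawn double bonds change as well: C3-C8 drops to a single bond, and C1-O4 drops to a single bond. The double bond from C8 to its own oxygen atom stays as drawn, and it is the carbonyl group of the lactone.

What stands at the other end of the path? The product is `C[C@:3]1(F)[C:8](=O)[O:4][C@H:1]1C(F)F`. Its ring has four members: three carbons and one oxygen. Walk round it and you find C3 still bearing its methyl group and its fluorine atom, and C1 still bearing its hydrogen and its difluoromethyl group. The product is drawn with a defined configuration at both C3 and C1.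

Counted from the complex of the two partners, the energies are electronic, at B3LYP-D3(BJ)/def2-SVP in the gas phase; how far a bond has come is measured by the share made of its change in Wiberg bond order from end to end of the path. 20.7 kcal/mol up to the saddle point, -43.5 kcal/mol from end to end of the path. At the saddle point C3-C1 measures 2.47 Å (bond order 0.24) and C8-O4 measures 1.77 Å (bond order 0.43). On the mean the two forming bonds have come 33% of their way at the saddle point; the 342 steps of its class computed alike show a median of 34%, eight of ten between 29% and 41%: this step lies inside that span. Of these steps the half with a reaction energy of -30.7 kcal/mol or under has its saddle points at a median of 32%, the other half at 36%: 4 points apart, the more downhill half the less far along, but step by step the tie is weak (a correlation of +0.33 between reaction energy and progress; under +0.50): in this class the two halves do not part clearly; this step is of the more downhill half. Three classes computed alike, in the order of their median reaction energies, each with that median and with the median of how far the bonds have come at its saddle points: a 1,3-dipolar cycloaddition of an azimine to an alkyne, 158 steps: -51.5 kcal/mol, 30%; this step's class, 342 steps: -30.7 kcal/mol, 34%; a [2+2] cycloreversion of a beta-lactone to a ketene and a carbonyl compound, 143 steps: +25.4 kcal/mol, 62%. In this step's class the bonds have come within 7 points of the class's median in eight of ten or more of the steps: so much to allow for on a next step of the class.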